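How high is the barrier for this step, `c1(N(C)C)ccc(/C=C/C(c2ccc3c(CCC(C)(C)O3)[c:2]2[O-:9])=O)cc1.[CH3:4][Br:5]>>CN(C)c1ccc(cc1)/C=C/C(c1[c:2](c2CCC(Oc2cc1)(C)C)[O:9][CH3:4])=O.[Br-:5]`, and what does its transition state look like?

Let us read the drawing. O9 carries the negative charge and sits on ring carbon C2. C2 has the carbonyl-bearing ring carbon on one side and a ring-fusion carbon on the other. That carbonyl group belongs to a chain that runs through a carbon-carbon double bond to another benzene ring with a dimethylamino group. The other ring fused to the benzene ring has six members, with an ether oxygen and two methyl groups on one carbon. The partner, bromomethane, offers C4, a methyl carbon bearing Br5. One bond forms and one breaks: O9-C4 forms and C4-Br5 breaks.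

The step is a substitution of halide by an aryloxide.

The forecaster reasoned that a methyl carbon should add little cost at the reacting centre. It judged the nucleophile to be the main factor in the barrier. The forecaster reasoned that the charge on O9 spreads into the ring and the carbonyl group, and it concluded that O9 should be a much weaker nucleophile than a plain phenoxide. The forecaster argued that attack would have to give up part of that spreading. It thought the ring ether and the dimethylamino group would offset this only slightly. The forecaster reasoned that a moderately exothermic step should have a roughly central transition state, and it guessed both bond lengths from that.

Now to the calculation. The source of the structures and energies is the neural network potential OrbMol v2. Throughout, numbers mean gas-phase free energy (Grimme's treatment of low modes, at 298 K and 1 atm), counted from the partners' complex, save where noted. Also, GFN2-xTB gave the Wiberg bond orders and the charges.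

On the reactant side the structure has C4-Br5 at 1.95 Å at the path's reactant end. The saddle point has 2.00 Å for O9-C4 and 2.39 Å for C4-Br5 in the transition state, with O9-C4-Br5 at 178° at the transition state. For the forming bond, the blind forecast of 2.00 Å for O9-C4 in the transition state is exactly the calculated value. The guess of 2.33 Å for C4-Br5 is 0.06 Å shorter than the calculated value.

How far have the two bonds changed in that picture? The saddle point shows an O9-C4 bond order of 0.34 beside a C4-Br5 bond order of 0.55. Which partner gives electrons? The substrate has given up charge at the transition state, and the bromomethane has taken up charge at the saddle point.

The product, a methyl aryl ether, has O9-C4 at 1.44 Å in the path's last minimum, and Br5 stands apart as bromide.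

So how high is the climb? This step has a barrier that comes to 17.1 kcal/mol. The blind guess of 19.0 kcal/mol for the barrier lies 1.9 kcal/mol over the calculated value. The path was followed from one initial conformer. The potential imitates ωB97M-V/def2-TZVPD.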